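Start with what sits around the reacting atoms in `CO[C:4](=[CH2:5])[CH-:3][N+:9]#[C:7]c1ccccc1F>>CO[C:4]1=[CH:3][N:9]=[C:7](c2ccccc2F)[CH2:5]1`. C7 carries a phenyl ring with a fluorine on the carbon next to the point of attachment, and a triple bond joins C7 to N9, which bears a formal positive charge. C3 holds one hydrogen and a formal negative charge. C4 carries a methoxy group, and C5 is a methylene end, doubly bonded to C4.

The step drawn here, read from left to right, is a 1,5-electrocyclisation of a C-vinyl nitrile ylide.

What has to change? C7-C5 is the new bond. C3-C4 rises to a double bond, C4-C5 drops to a single bond, and C7-N9 drops to a double bond. Count the atoms of the ring in the drawn product and you reach five.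

Now your questions. How high is the saddle point above the reactant? And when you meet several numbers for that one saddle point, which is which?

One convention before any number: unless the sentence names something else, read every energy as electronic energy at ωB97M-V/def2-TZVP on geometries from B3LYP-D3(BJ)/def2-SVP in the gas phase and every barrier as measured from the reactant at its lowest located minimum. Read that way, the step faces a barrier that comes to 11.7 kcal/mol above the reactant at its lowest located minimum, in electronic energy at ωB97M-V/def2-TZVP//B3LYP-D3(BJ)/def2-SVP in the gas phase.

What happens when you leave bare electronic energy? With zero-point energy included, the step shows a barrier that comes to 11.4 kcal/mol above the reactant at its lowest located minimum, in electronic energy with zero-point energy at ωB97M-V/def2-TZVP//B3LYP-D3(BJ)/def2-SVP in the gas phase.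

What is the next kind? The enthalpy of activation is the enthalpy of the transition state minus that of the reactant, the heat needed at constant pressure to reach the saddle point. For this step you get a barrier that comes to 10.8 kcal/mol above the reactant at its lowest located minimum, in enthalpy at ωB97M-V/def2-TZVP//B3LYP-D3(BJ)/def2-SVP in the gas phase.

And free energy? The harmonic treatment gives a barrier that comes to 12.6 kcal/mol above the reactant at its lowest located minimum, in free energy (harmonic, 1 atm) at ωB97M-V/def2-TZVP//B3LYP-D3(BJ)/def2-SVP in the gas phase. Change the standard state and you read a barrier that comes to 12.6 kcal/mol above the reactant at its lowest located minimum, in free energy (harmonic, 1 M) at ωB97M-V/def2-TZVP//B3LYP-D3(BJ)/def2-SVP in the gas phase. Treat the low modes after Grimme and you find a barrier that comes to 12.0 kcal/mol above the reactant at its lowest located minimum, in free energy (low modes after Grimme, 1 atm) at ωB97M-V/def2-TZVP//B3LYP-D3(BJ)/def2-SVP in the gas phase. Keep that treatment, change the standard state again, and you arrive at a barrier that comes to 12.0 kcal/mol above the reactant at its lowest located minimum, in free energy (low modes after Grimme, 1 M) at ωB97M-V/def2-TZVP//B3LYP-D3(BJ)/def2-SVP in the gas phase.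

Now hold the geometries still and vary the level. Level after level on the same structures (the saddle point and the minima on both sides, from B3LYP-D3(BJ)/def2-SVP), the barrier in electronic energy above the reactant at its lowest located minimum in the gas phase reads 13.7 kcal/mol at B3LYP-D3(BJ)/def2-SVP, 11.9 kcal/mol at B3LYP-D3(BJ)/6-31G(d), 14.7 kcal/mol at M06-2X/def2-TZVP, 12.1 kcal/mol at PBE0-D3(BJ)/def2-TZVP and 11.7 kcal/mol at ωB97M-V/def2-TZVP. Measured against the geometry's own level, going from B3LYP-D3(BJ)/def2-SVP to B3LYP-D3(BJ)/6-31G(d)//B3LYP-D3(BJ)/def2-SVP, in electronic energy in the gas phase, lowers the barrier, counted from the reactant at its lowest located minimum, by 1.8 kcal/mol. On the same footing, going from B3LYP-D3(BJ)/def2-SVP to M06-2X/def2-TZVP//B3LYP-D3(BJ)/def2-SVP, in electronic energy in the gas phase, moves the barrier, counted from the reactant at its lowest located minimum, by 1.0 kcal/mol: the two values count as about the same. In that comparison too, going from B3LYP-D3(BJ)/def2-SVP to PBE0-D3(BJ)/def2-TZVP//B3LYP-D3(BJ)/def2-SVP, in electronic energy in the gas phase, lowers the barrier, counted from the reactant at its lowest located minimum, by 1.6 kcal/mol.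

Where does the step lead? The step has a reaction energy that comes to -35.9 kcal/mol between the minima at the two ends of the path, in electronic energy at B3LYP-D3(BJ)/def2-SVP in the gas phase. It also has a reaction energy that comes to -41.9 kcal/mol between the minima at the two ends of the path, in electronic energy at ωB97M-V/def2-TZVP//B3LYP-D3(BJ)/def2-SVP in the gas phase.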